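What does this four-membered ring do when it splits into two molecules, and how high is the barrier for a step of this sort?

Start with the reaction as drawn, `C=[C:6]1[C:1](=O)[N:9](C)[C:3]1=C>>C[N:9]=[C:1]=O.C=[C:6]=[C:3]=C`, and with the groups on its reacting atoms: N9 carries a methyl group, C1 carries a carbonyl oxygen, and C3 and C6 each carry an exocyclic methylene group. The class of this step gathers steps that start from one molecule, drawn from two public data sets and recomputed at one level, in each of which, as here, a carbon-carbon bond breaks, a carbon-nitrogen bond breaks, a carbon-carbon single bond becomes a double bond and a carbon-nitrogen single bond becomes a double bond. Of a structure only the changing bonds, and which of them have an atom in common, decide on membership; 9 non-hydrogen atoms is the largest member's size.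

The reactant is one molecule with one four-membered ring. The ring runs C1, N9, C3, C6 and back to C1, so the carbonyl carbon and C3 both stand next to the nitrogen, and the two carbons with methylene groups are neighbours. The carbonyl carbon and the nitrogen make an amide link within the ring. None of the four ring atoms bears a hydrogen. The step breaks C1-C6 and N9-C3, the two ring bonds that share no atom. C3-C6 rises to a double bond, and N9-C1 rises to a double bond. At the saddle point the reacting atoms form a ring of four atoms. The new molecules are methyl isocyanate, where C1 now bears two double bonds, one to N9 and one to oxygen, and butatriene, a chain of four carbons where C3 and C6 each bear two double bonds, one to the other and one to a methylene carbon.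

B3LYP-D3(BJ)/def2-SVP for energies, geometries and harmonic frequencies alike, an ideal gas at 298.15 K and 1 atm; in this class one molecule passes through the saddle point, and barriers count from the minimum at the reactant end of the path. Three terms lead from the electronic barrier to the free energy of activation: zero-point energy, thermal enthalpy, and minus the temperature times the entropy, each as a change. For this step the calculation gives 74.6 kcal/mol in electronic energy and 68.3 kcal/mol in free energy: its correction is -6.3 kcal/mol. 77 steps of the class are counted: their median correction is -3.5 kcal/mol, and four of five run from -4.7 kcal/mol to -2.2 kcal/mol; this step's correction lies under that range. For a further step of the class: its electronic barrier less 3.5 kcal/mol, margin 1.3 kcal/mol: enough in at least four of five counted steps. Applied here the rule yields 71.1 kcal/mol, the calculation 68.3 kcal/mol; that leaves 2.8 kcal/mol, which is outside the margin.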